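The forecaster had before it the drawn structures of the two molecules, the list of bonds that change, and the kind of calculation that was to follow. It had no geometry of the saddle point and no energy. What the drawings show is quickly told: partner A is `C[CH:7](N)[OH:4]`, which bears C7, O4, H7 and H4, and partner B is `C[C:6](=[O:3])O`, which bears O3 and C6. The whole step is `C[C:6](O)=[O:3].C[CH:7](N)[OH:4]>>C[C:7](N)=[O:4].C[CH:6](O)[OH:3]`. In partner A the carbon C7 carries a methyl group, an amino group, the hydrogen H7 and the hydroxyl oxygen O4, which in turn carries H4. In partner B the carbon C6 carries a methyl group, a hydroxyl group and the doubly bonded oxygen O3. Two hydrogens cross over. H7-C7 breaks and C6-H7 forms. H4-O4 breaks and O3-H4 forms. C7-O4 rises to a double bond, and C6-O3 drops to a single bond. The six reacting atoms close a ring at the transition state, and the products are `CC(N)=O` and `CC(O)O`.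

From these drawings the forecaster reasoned that the hydrogen on carbon would travel like a hydride and that the hydrogen on oxygen would travel as a proton. The forecaster thought that the amino group on the giving carbon should help the hydride to leave. It reasoned that the receiving carbon would be a poor electrophile because its own hydroxyl group already feeds the carbonyl group. The forecaster argued that a geminal diol should be worth less than the carbonyl compound from which it comes, so that the step as a whole would be about thermoneutral. An uncatalysed hydride shift between two carbons was therefore expected to meet a high barrier. For the geometry, the forecaster pictured the proton as already stretched away from its old oxygen but still closer to it than to the new one. With the two ends of the path expected to be balanced in energy, the forecaster concluded that the saddle point should lie in the middle of the path.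

Now to the saddle point as the calculation locates it. It shows lengths of 1.32 Å for C6-H7 and 1.29 Å for O3-H4 and 1.39 Å for H7-C7 and 1.12 Å for H4-O4 at the transition state. These can be set against the ends of the path, where the calculation gives H7-C7 measuring 1.11 Å at the reactant end of the path and H4-O4 measuring 0.97 Å. For the two new bonds it gives C6-H7 measuring 1.11 Å at the product end of the path and O3-H4 measuring 0.98 Å. On the electronic side, charges are IAO charges and bond orders are Wiberg bond orders in the IAO basis, at B3LYP-D3(BJ)/def2-SVP. By that count the four forming and breaking bonds have made 49% of their change in bond order on average at the transition state. As for the course of the changes, along the path the bonds change in one stage. The partners also exchange charge: partner A has given up 0.27 e of charge at the transition state.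

The question of height needs a convention: what follows is electronic energy at ωB97M-V/def2-TZVP on geometries from B3LYP-D3(BJ)/def2-SVP in the gas phase wherever nothing else is named, with each barrier counted from the complex of the two partners. The calculation gives a barrier of 46.2 kcal/mol in electronic energy above the complex of the two partners at ωB97M-V/def2-TZVP//B3LYP-D3(BJ)/def2-SVP in the gas phase. The choice of functional can be followed on one geometry: the same saddle point gives a barrier in electronic energy above the complex of the two partners in the gas phase of 41.5 kcal/mol at B3LYP-D3(BJ)/def2-SVP, 44.8 kcal/mol at M06-2X/def2-TZVP and 46.2 kcal/mol at ωB97M-V/def2-TZVP. For the balance of the two ends the calculation gives a reaction energy of 2.5 kcal/mol in electronic energy between the minima at the two ends of the path at ωB97M-V/def2-TZVP//B3LYP-D3(BJ)/def2-SVP in the gas phase.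

The verdicts can then be taken item by item. On the proton's new bond, the blind forecast of 1.30 Å for O3-H4 at the transition state came out 0.01 Å too long, which counts as a hit. On its old bond, the forecast of 1.15 Å for H4-O4 came out 0.03 Å too long, which counts as a hit. On the place of the saddle point along the path, the blind forecast that the transition state would be central holds: the transition state is central. On the height, the blind forecast of 40.0 kcal/mol for the barrier in electronic energy above the complex of the two partners at ωB97M-V/def2-TZVP//B3LYP-D3(BJ)/def2-SVP in the gas phase came out 6.2 kcal/mol too low.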